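A trifluoromethyl group and a cyclobutyl group sit on the same ring carbon in `O=[C:3]1[CH2:7][C@@:6](C2CCC2)(C(F)(F)F)[O:5]1>>O=[C:3]=[CH2:7].FC(F)(F)[C:6](C1CCC1)=[O:5]`, and a methylene group stands right next to that carbon. The step drawn here, read from left to right, is a [2+2] cycloreversion of a beta-lactone to a ketene and a carbonyl compound.

The reactant, `O=[C:3]1[CH2:7][C@@:6](C2CCC2)(C(F)(F)F)[O:5]1`, holds two four-membered rings: the lactone ring, made of three carbons and one oxygen, and the cyclobutane ring of the substituent, made of four carbons. In the lactone ring, C3 is the carbonyl carbon, drawn with a double bond to its oxygen outside the ring. C3 is also bonded to the ring oxygen O5 and to the methylene carbon C7. C6 completes the ring: it is bonded to O5 and to C7, and it carries the trifluoromethyl group and the cyclobutyl group. These four different neighbours make C6 a stereocentre as drawn. C7 carries two hydrogens and no other substituent.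

Two ring bonds that share no atom are lost: C7-C6 breaks, and O5-C3 breaks. The other two ring bonds remain, and one molecule gives two. In the ketene `[CH2:7]=[C:3]=O`, C7-C3 rises to a double bond, and C3 now bears two double bonds, one to its oxygen and one to C7. In the carbonyl compound `[O:5]=[C:6](C1CCC1)C(F)(F)F`, C6-O5 rises to a double bond, and C6 now bears O5, the trifluoromethyl group and the cyclobutyl group, and is no stereocentre. No bond inside either substituent changes, and no hydrogen changes its carbon.

In this class one molecule passes through the saddle point; level, geometries and harmonic frequencies: B3LYP-D3(BJ)/def2-SVP, gas phase; both barriers count from the reactant at its lowest located minimum. Vibrations keep half a quantum each even at absolute zero: the zero-point energy; its change on the way to the saddle point goes into the barrier. The barrier goes from 56.1 kcal/mol in electronic energy to 53.1 kcal/mol with zero-point energy: by -3.0 kcal/mol. 166 reactions of the class are counted: their median correction is -3.0 kcal/mol, and four of five run from -3.5 kcal/mol to -2.6 kcal/mol. Taking 3.0 kcal/mol off the electronic barrier of each of these reactions gave the one with zero-point energy to within 0.5 kcal/mol in at least four cases in five: the margin to keep. For this reaction the median correction gives 53.1 kcal/mol, the computed barrier 53.1 kcal/mol: a gap of 0.0 kcal/mol, inside the margin.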